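`CC(C)/[CH:8]=[S+:3]/[O-:2].C[C:1](C(F)(F)F)=[CH2:7]`

Let me look at what is drawn. One partner is `CC(C)/[CH:8]=[S+:3]/[O-:2]`, and it is the same in all four members. C8 carries an isopropyl group and one hydrogen. C8 is doubly bonded to S3. S3 bears a formal positive charge, and O2 on S3 bears a formal negative charge. The other partner is an alkene. C7 is its methylene end, with two hydrogens and no group. C1 is the other alkene carbon. C1 carries a methyl group and the group that varies. I write out the trifluoromethyl member in full: `CC(C)/[CH:8]=[S+:3]/[O-:2].C[C:1](C(F)(F)F)=[CH2:7]>>CC(C)[C@@H:8]1[S:3][O:2][C@@:1](C)(C(F)(F)F)[CH2:7]1`.

What must happen? C8-C7 forms. O2-C1 forms. C8-S3 drops to a single bond, and C7-C1 drops to a single bond. The two new bonds tie the partners together, so the reacting atoms C8, S3, O2, C1 and C7 form a ring of five atoms. Every member does this at the same atoms.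

Now the difference. The alkene is `[CH2:7]=[C:1](C)C(F)(F)F` in the trifluoromethyl member, `[CH2:7]=[C:1](C)c1ncco1` in the oxazol-2-yl member, `[CH2:7]=[C:1](C)C1CC1` in the cyclopropyl member and `[CH2:7]=[C:1](C)C(F)F` in the difluoromethyl member. The varied group sits directly on C1, the atom that O2 must reach. I sort the groups into two pairs. In the trifluoromethyl and difluoromethyl members, C1 is joined to a carbon bearing fluorine, three atoms of it in one and two in the other. In the oxazol-2-yl and cyclopropyl members, C1 is joined to a ring. The oxazol-2-yl ring is five-membered, and it is attached at the carbon between its oxygen and its nitrogen. The cyclopropyl ring is three-membered and all carbon.

Now I ask what one would expect from the structures. The forecaster reasoned that C7 would attack C8 and that positive character would build on C1 before O2 closed onto it. A group that stabilized that cation should bring the barrier down, and a group that destabilized it should push the barrier up. The forecaster expected that the cyclopropyl group would give the lowest barrier through donation from its bent ring bonds. The oxazol-2-yl ring should come second by delocalizing charge through its pi system. The forecaster judged that the two fluorinated groups would pull electron density away from C1 with no compensating donation. Two fluorines should hurt less than three, so the difluoromethyl member would stand third and the trifluoromethyl member would have the highest barrier.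

I need numbers now. Before any energy, I fix how they count: energies are given in electronic energy at ωB97M-V/def2-TZVP//B3LYP-D3(BJ)/def2-SVP in the gas phase, unless something else is named, and a barrier is counted from the separated molecules. The members are compared by their endo transition states, and the exo ones are left out. Endo and exo go by the alkene's methyl group here, and not by the group that is varied.

Now the barriers. The blind forecast that the barriers would rise in the order the cyclopropyl member, the oxazol-2-yl member, the difluoromethyl member and the trifluoromethyl member holds as far as the calculation tells them apart: in rising order of the barrier in electronic energy above the separated molecules at ωB97M-V/def2-TZVP//B3LYP-D3(BJ)/def2-SVP in the gas phase: the oxazol-2-yl member, 15.5 kcal/mol, and the difluoromethyl member, 16.3 kcal/mol, and the cyclopropyl member, 16.5 kcal/mol, about the same; the trifluoromethyl member, 18.1 kcal/mol. Across the series, the calculation spans a range of 2.6 kcal/mol between the lowest and the highest value of the barrier in electronic energy above the separated molecules at ωB97M-V/def2-TZVP//B3LYP-D3(BJ)/def2-SVP in the gas phase in the series. Beside it I set a range of 3.3 kcal/mol between the lowest and the highest value of the barrier in electronic energy above the separated molecules at B3LYP-D3(BJ)/def2-SVP in the gas phase in the series.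

I ask about one quantity at a time. What does the reaction energy do from member to member? In rising order of the reaction energy in electronic energy between the separate, relaxed molecules of the two sides at ωB97M-V/def2-TZVP//B3LYP-D3(BJ)/def2-SVP in the gas phase: the cyclopropyl member, -38.6 kcal/mol, and the difluoromethyl member, -38.4 kcal/mol, and the trifluoromethyl member, -37.8 kcal/mol, about the same; the oxazol-2-yl member, -35.8 kcal/mol.

Next, the distances at the saddle point. I start with the new carbon-carbon bond. In rising order of the length of C8-C7 at the transition state: the oxazol-2-yl member, 2.08 Å; the cyclopropyl member, 2.17 Å, and the difluoromethyl member, 2.17 Å, and the trifluoromethyl member, 2.18 Å, about the same. Now the new bond at oxygen. In rising order of the length of O2-C1 at the transition state: the trifluoromethyl member, 2.26 Å, and the difluoromethyl member, 2.28 Å, about the same; the cyclopropyl member, 2.39 Å; the oxazol-2-yl member, 2.49 Å.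

How far have the two new bonds come? The bond orders are of Wiberg's kind, in the IAO basis, at B3LYP-D3(BJ)/def2-SVP. On average the two forming bonds stand at 33% of their change in bond order at the transition state of the trifluoromethyl member, and on average the two forming bonds stand at 32% of their change in bond order at the transition state of the oxazol-2-yl member. On average the two forming bonds stand at 31% of their change in bond order at the transition state of the cyclopropyl member, and on average the two forming bonds stand at 33% of their change in bond order at the transition state of the difluoromethyl member. The transition state is early in all four members.

And how evenly do the two bonds change? In rising order of the synchronicity at the transition state: the oxazol-2-yl member, 0.60; the cyclopropyl member, 0.73; the difluoromethyl member, 0.80, and the trifluoromethyl member, 0.82, about the same.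

I end on two members with a fact of their own. C8-C7 is further along than O2-C1 at the transition state of the cyclopropyl member, and at the transition state of the oxazol-2-yl member, O2-C1 is less advanced than C8-C7.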